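Here is the problem for today. Take the rearrangement `[H]/N=[C:6](/C)[O:4][CH:9]1C(C)[CH2:2]1>>[H]/N=[C:6](/C)[CH2:2]C(C)[CH:9]=[O:4]`, in which one molecule gives one molecule. Barriers are counted from the reactant as the data set optimised it on its own; unless something else is named they are given in electronic energy, in the gas phase, at B3LYP-D3/TZVP. Bond orders and charges are ours, at B3LYP-D3(BJ)/def2-SVP on the geometries of the RGD1 data set; the energies are that set's own, at B3LYP-D3/TZVP; the set assigned the saddle point to this reaction with a trained classifier, and it reports no path followed from it at a DFT level. How high is the barrier, and what is the reaction energy?

Begin with the drawing of the reactant. You see a three-membered carbon ring. One of its carbons, C9, carries the oxygen O4, and O4 is bonded to the imine carbon C6, which also carries a methyl group. C2 is the methylene member of the ring, bonded to C9 and to the ring carbon with the methyl group.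

Now look at the product. The small ring is gone, and C9 is an aldehyde carbon with O4 as its carbonyl oxygen. C2 is bonded to C6. What has to change between the two drawings? C2-C6 forms. C9-C2 breaks, which opens the ring. C6-O4 breaks. C9-O4 rises to a double bond.

Which atoms take part, then? Count them: C6, O4, C9 and C2. At the saddle point they form a ring of four atoms, and the imine carbon changes its partner from O4 to C2.

How do the distances in that four-membered ring look? The calculation gives C2-C6 at 2.27 Å and C9-C2 at 1.79 Å and C6-O4 at 2.00 Å at the transition state.

Distances alone do not tell you how much bonding is left, so you need a second measure. A word on it: the bond orders are of Wiberg's kind, in the IAO basis and the charges are IAO charges, at B3LYP-D3(BJ)/def2-SVP on the data set's geometries. For the two breaking bonds, the bond order of C6-O4 at the transition state, 0.27, is smaller than that of C9-C2, 0.51. The new bond shows a bond order of 0.27 for C2-C6 at the transition state, and the bond to the carbonyl oxygen shows a bond order of 1.25 for C9-O4.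

How far has each bond come, as a share of its own change? On the bond to oxygen and the ring bond: C6-O4 has made 74% of its change in bond order, and C9-C2 has made 48% of its change in bond order. On the new carbon-carbon bond: C2-C6 has made 27% of its change in bond order. Which of the bonds at C6 has come further? C6-O4 is further along than C2-C6 at the transition state. And where does the saddle point stand as a whole? By the average, the three forming and breaking bonds have made 49% of their change in bond order on average at the transition state, and this is a central transition state.

Does charge build up on the four atoms? The two carbons that join carry -0.37 e on C2 at the transition state and 0.36 e on C6. The oxygen carries -0.57 e on O4.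

Now you can ask for the energies. What does it cost to reach this four-membered arrangement? The calculation gives a 72.8 kcal/mol barrier in electronic energy at B3LYP-D3/TZVP in the gas phase (above the reactant as the data set optimised it on its own). How do the two sides compare? The calculation gives a -17.2 kcal/mol reaction energy in electronic energy at B3LYP-D3/TZVP in the gas phase (between the molecules of the two sides, each as the data set optimised it on its own). And the way back? For that the calculation gives a reverse barrier of 90.0 kcal/mol in electronic energy at B3LYP-D3/TZVP in the gas phase (above the product as the data set optimised it on its own).

The answer: a barrier of 72.8 kcal/mol in electronic energy at B3LYP-D3/TZVP in the gas phase (above the reactant as the data set optimised it on its own); a reaction energy of -17.2 kcal/mol in electronic energy at B3LYP-D3/TZVP in the gas phase (between the molecules of the two sides, each as the data set optimised it on its own).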